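`CC[C:1]#[N+:5][O-:7].CC[C:4]#[C:8]C>>CC[c:1]1[n:5][o:7][c:8](C)[c:4]1CC`

`CC[C:1]#[N+:5][O-:7].C[C:8]#[C:4]Br>>CC[c:1]1[n:5][o:7][c:8](C)[c:4]1Br`

As drawn, from left to right, either reaction is a 1,3-dipolar cycloaddition of a nitrile oxide to an alkyne.

A single change separates the two structures: the ethyl member carries an ethyl group on C4 of the alkyne, and the bromo member carries a bromine atom on that same carbon. All other atoms are common to the two drawings. The partner in both reactions is propanenitrile oxide, a chain of C1, N5 and O7 with an ethyl group on C1, a formal positive charge on N5 and a formal negative charge on O7. In each alkyne, C4 and C8 are joined by a triple bond, and C8 bears a methyl group. Two bonds form in each reaction: C1-C4, between the carbon of the nitrile oxide and the alkyne carbon C4, and O7-C8, between the oxygen and the other alkyne carbon. No bond is drawn as breaking. C1-N5 and C4-C8, each drawn triple in the reactants, stand as ring bonds in the products. The changed group thus sits directly on a reacting atom, one that gains a bond to C1. Each product is an isoxazole, its five ring atoms running C1, N5, O7, C8, C4, and every substituent stays on the carbon that held it in the reactants.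

The numbers compared are barriers at B3LYP-D3(BJ)/def2-SVP in the gas phase; the geometries come from B3LYP-D3(BJ)/def2-SVP for both kinds of energy, the harmonic frequencies from the same level; at 1.0 kcal/mol or less a gap counts as too close to call; for either member a barrier is the height above the separated molecules; the free energies are for 298.15 K, each molecule taken as an ideal gas at 1 atm; the free energy, unlike the electronic energy, counts that two separate molecules give up free motion to reach one saddle point.

In electronic energy the barrier is 12.6 kcal/mol for the ethyl member and 10.5 kcal/mol for the bromo member; the bromo member's is the lower by 2.1 kcal/mol.

The ethyl member comes to a barrier of 27.3 kcal/mol in free energy, the bromo member to one of 22.7 kcal/mol, a gap of 4.6 kcal/mol with the bromo member as the lower.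

The barriers move by +14.7 kcal/mol for the ethyl member and by +12.2 kcal/mol for the bromo member between electronic energy and free energy; with its sign, as the bromo member's barrier less the ethyl member's, the gap reads -2.1 kcal/mol and then -4.6 kcal/mol: a move of 2.5 kcal/mol.

For the 244 pairs counted in this class, which 171 reactions make up, by size, the median move is 12.2 kcal/mol for a barrier and 0.6 kcal/mol for a gap, and eight gaps of ten move by 1.3 kcal/mol or less; taken over the 130 pairs whose gap is called in electronic energy: the same order in free energy in 106, the other order in 1, too close to call in 23; the class's count takes in this pair too.

Where a further pair of the class comes in, carry the gap over from electronic energy to free energy unchanged and allow 1.3 kcal/mol, which covers eight cases of ten; the barriers themselves move at least twice as far: 12.2 kcal/mol in the median against 0.6 kcal/mol; these numbers leave aside how near the harmonic treatment comes to the truth.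

For this pair the gap's move is 2.5 kcal/mol: beyond the 1.3 kcal/mol that covers eight cases of ten; the bromo member has the lower barrier in electronic energy and in free energy alike: the order holds.

How often such an estimate holds was counted on some computed cases of the class; for further cases it may hold less often.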